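Start with what the forecaster had. It could see the structures, the bonds that change, the level and the medium. It could see no number of the calculation: no energy, no length, no charge. I begin where it began, with the drawing.

Here is the reaction as drawn: `CC(C)(C)[C:9]1=[CH:4][C@H:1](C)[S:6](=O)(=O)[CH2:2]1>>CC(C)(C)[C:9](/[CH:4]=[CH:1]/C)=[CH2:2].O=[S:6]=O`

The step drawn here, read from left to right, is a cheletropic loss of sulfur dioxide from a 3-sulfolene to a diene.

I read the left side. The ring has five atoms: S6, C1, C4, C9 and C2. C1 carries a methyl group. C9 carries a tert-butyl group. C2 is a methylene. S6 carries two oxygens. C9 and C4 share the double bond of the ring.

Now the right side. S6 has left with its two oxygens. Two bonds break, C1-S6 and C2-S6. C1-C4 rises to a double bond. C9-C2 rises to a double bond. C4-C9 drops to a single bond. The open chain is a diene, with the methyl group still on C1 and the tert-butyl group still on C9.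

Now the forecaster's turn. What would the climb cost? The forecaster reasoned that the cost would lie mostly in stretching both carbon-sulfur bonds at once, before the conjugation of the diene was in place. It expected the substituents to help a little. It thought the methyl on C1 would stabilise the radical-like character developing at that end. It thought the tert-butyl on C9 would weakly stabilise the emerging diene. The forecaster guessed one value for the barrier.

Next, the two breaking bonds. Would they stretch evenly? The forecaster reasoned that they would not. It argued that C1-S6 would be the weaker bond because C1 was a secondary carbon bearing a methyl. It expected that bond to stretch further. It thought C2-S6 would lag because C2 was an unsubstituted methylene. The forecaster guessed a length for each of them at the transition state.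

And the look of the transition state? It reasoned that the two bonds would still be short of full separation. It expected the diene geometry to be largely flattened by then. It expected the reaction to be uphill in electronic energy. The forecaster concluded that the transition state would be central.

I leave the forecast there and turn to the calculation.

What follows is electronic energy at ωB97M-V/def2-TZVP on geometries from B3LYP-D3(BJ)/def2-SVP in the gas phase wherever nothing else is named, with each barrier counted from the minimum at the reactant end of the path.

The path has a single stage.

The climb to the saddle point comes to a barrier of 34.4 kcal/mol in electronic energy above the minimum at the reactant end of the path at ωB97M-V/def2-TZVP//B3LYP-D3(BJ)/def2-SVP in the gas phase. The blind forecast of 36.0 kcal/mol for the barrier in electronic energy above the minimum at the reactant end of the path at ωB97M-V/def2-TZVP//B3LYP-D3(BJ)/def2-SVP in the gas phase came out 1.6 kcal/mol too high, which counts as a hit.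

For the whole step I write down a reaction energy of 16.3 kcal/mol in electronic energy between the minima at the two ends of the path at ωB97M-V/def2-TZVP//B3LYP-D3(BJ)/def2-SVP in the gas phase.

I move to the bonds, and I take C1-S6 now. The ring holds a C1-S6 distance of 1.85 Å at the reactant end of the path. The optimised saddle point has a C1-S6 distance of 2.44 Å at the transition state. The forecast of 2.45 Å for C1-S6 came out 0.01 Å too long, which counts as a hit.

Then C2-S6. The ring holds a C2-S6 distance of 1.83 Å at the reactant end of the path, and the saddle point has a C2-S6 distance of 2.14 Å at the transition state. The forecast of 2.25 Å for C2-S6 came out 0.11 Å too long, which counts as a hit.

C2-S6 at the transition state, 2.14 Å, is shorter than C1-S6, 2.44 Å.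

Lengths are one measure. I want a second one.

By bond order is meant the Wiberg bond order in the IAO basis, by charge the IAO charge, at B3LYP-D3(BJ)/def2-SVP.

I check the atoms on the breaking bonds. S6 comes in with 1.90 e on S6 at the reactant end of the path and stands at 1.51 e on S6 at the transition state. For C1 the pair is -0.28 e on C1 at the reactant end of the path and -0.12 e on C1 at the transition state. For C2 I note -0.44 e on C2 at the reactant end of the path and -0.37 e on C2 at the transition state.

Now the bonds themselves at the saddle point. The two carbon-sulfur bonds show a C1-S6 bond order of 0.28 and a C2-S6 bond order of 0.45. The carbon frame shows a C1-C4 bond order of 1.40, a C9-C2 bond order of 1.29 and a C4-C9 bond order of 1.47.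

How far has each breaking bond come? C1-S6 stands at 62% of its change in bond order. C2-S6 stands at 44% of its change in bond order. On average the two breaking bonds stand at 53% of their change in bond order.

The blind forecast that the transition state would be central holds: the saddle point is central.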